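Which bonds have to be made and which broken in `Clc1ccc([C:2]([CH:9]=[C:4]=[O:6])=[O:5])cc1.CO[C:8]#[CH:7]>>CO[c:8]1[o:5][c:2](-c2ccc(Cl)cc2)[cH:9][c:4](=[O:6])[cH:7]1`? Two bonds form, O5-C8 and C4-C7, and no bond breaks outright. Every other change is a change of bond order between atoms that remain joined.

Where do the two new bonds start? On the left stands an aroyl ketene. C2 is the carbonyl carbon of the aroyl group; it carries the chlorophenyl ring and holds O5 by a double bond. C9 bears one hydrogen and links C2 to C4, and C4 is the ketene carbon that holds O6. In the alkyne, C8 carries the methoxy group and C7 carries the terminal hydrogen. So the carbonyl oxygen O5 bonds to the methoxy-bearing carbon C8, and the ketene carbon C4 bonds to the terminal carbon C7.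

What do these two bonds close? Walking round the product from O5 gives C2, C9, C4, C7, C8 and then O5 again: a six-membered ring of five carbons and one oxygen, a pyranone. The chlorophenyl ring stands on C2, O6 is the carbonyl oxygen on C4, and the methoxy group is on C8.

What becomes of the bonds that remain? Reading the pyranone with its carbonyl at C4, O5-C2 drops to a single bond and C2-C9 rises to a double bond. C9-C4 drops to a single bond. C8-C7, a triple bond in the alkyne, becomes a double bond.

Does anything leave or shift elsewhere? C9 and C7 each carry one hydrogen on both sides of the arrow. The product holds every atom of both reactants, so the step is an addition with nothing lost.

Energies are electronic, at B3LYP-D3(BJ)/def2-SVP; the barrier is counted from the complex of the two partners; each number in a solvent rests on single points at the gas-phase geometries and is set against the gas phase; 0.5 kcal/mol or less counts as about the same. The calculation gives a barrier of 9.2 kcal/mol in the gas phase.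

In the conductor-like model acetonitrile raises the barrier by 1.2 kcal/mol and toluene raises it by 0.6 kcal/mol. In SMD acetonitrile raises the barrier by 1.2 kcal/mol and toluene raises it by 0.3 kcal/mol: the second counts as about the same as in the gas phase. For each solvent the two continuum models, the conductor-like one and SMD, give barriers within 0.5 kcal/mol of each other.

Charges are IAO charges. As drawn, the labelled atoms are the aroyl carbon C2 and its oxygen O5, the ketene carbons C9 and C4 with O6 on C4, and the alkyne carbons C7 and C8; at them O5-C8 and C4-C7 form, O5-C2 drops to a single bond, C9-C4 drops to a single bond, C2-C9 rises to a double bond, and C8-C7 goes from triple to double. At the transition state the labelled atoms bear about as much charge, signs aside, as at the reactant end of the path. Of every 100 steps computed alike whose labelled atoms bear about as much charge, signs aside, at the transition state, acetonitrile in the conductor-like model lowers the barrier in 46, leaves it about the same in 36 and raises it in 18: this step is one of the 18 with the higher barrier; in SMD acetonitrile raises this step's barrier.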